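Which bonds are made and broken between the labelled atoms in `O=[C:4]1[CH2:9][C@:7](C2CCCC2)(C(F)(F)F)[O:3]1>>O=[C:4]=[O:3].FC(F)(F)[C:7](C1CCCC1)=[CH2:9]`? The step drawn here, read from left to right, is a loss of carbon dioxide from a beta-lactone ([2+2] cycloreversion to an alkene). C9-C4 and C7-O3 break, and no pair of atoms that stands apart in the reactant is joined in the products. C9-C7 rises to a double bond, and O3-C4 rises to a double bond. The reactant `O=[C:4]1[CH2:9][C@:7](C2CCCC2)(C(F)(F)F)[O:3]1` is a four-membered ring of O3, C4, C9 and C7, with one ring oxygen and three ring carbons. C4 carries an exocyclic carbonyl oxygen. C9 is a methylene carbon with two hydrogens. C7 is a stereocentre and bears a trifluoromethyl group and a cyclopentyl ring. The products are two separate molecules. `O=[C:4]=[O:3]` is carbon dioxide, built from C4, O3 and the carbonyl oxygen. `[CH2:9]=[C:7](C1CCCC1)C(F)(F)F` is an alkene whose methylene end is C9 and whose other alkene carbon, C7, bears the trifluoromethyl group and the cyclopentyl ring and is no stereocentre.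

Each barrier stands above the reactant at its lowest located minimum; nothing was optimised in a solvent model: the gas-phase geometries are kept, and the energy in such a model is computed on them as they are; every barrier here is an electronic energy at B3LYP-D3(BJ)/def2-SVP. This step's barrier stands at 39.1 kcal/mol in the gas phase and at 37.5 kcal/mol in a conductor-like polarizable continuum model of acetonitrile; that makes a shift of -1.6 kcal/mol. Looking at all 172 counted steps of this class, the same change of medium shifts the barrier by -4.1 kcal/mol in the median, and by -6.8 kcal/mol to -0.6 kcal/mol in eight of ten; this step is one of the counted; it lies within that span. Should a further step of the class come up, its barrier in the gas phase less 4.1 kcal/mol stands for the one in the conductor-like model of acetonitrile; the margin on that is 3.5 kcal/mol (so far does the span reach from its median); that margin is on the change of medium alone; more than half of the median shift is margin here (3.5 kcal/mol of 4.1 kcal/mol): the direction carries to a further step, the size much less so. This step's barrier by the rule is 39.1 kcal/mol less 4.1 kcal/mol, which is 35.0 kcal/mol; the calculation in the conductor-like model of acetonitrile gives 37.5 kcal/mol; the gap, 2.5 kcal/mol, lies inside the margin; the barrier in the gas phase, left as it is, lies 1.6 kcal/mol from the value computed in the conductor-like model of acetonitrile: nearer than the rule's estimate.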